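`Clc1ccc(/[CH:5]=[S+:7]/[O-:3])cc1.CS[CH:6]=[CH2:8]`

Bonds to make: C5-C6 and O3-C8, in `Clc1ccc(/[CH:5]=[S+:7]/[O-:3])cc1.CS[CH:6]=[CH2:8]>>CS[C@@H:6]1[C@@H:5](c2ccc(Cl)cc2)[S:7][O:3][CH2:8]1`. As drawn, from left to right, this step is a 1,3-dipolar cycloaddition of a sulfine (a thiocarbonyl oxide) to an alkene. Reading the drawing: C5 carries the chlorophenyl ring and is doubly bonded to S7, which also holds O3. C6 carries the methylthio group, and C8 is the methylene end of the alkene. C5-S7 drops to a single bond. C6-C8 drops to a single bond. Two bonds form, and the product `CS[C@H:6]1[CH2:8][O:3][S:7][C@@H:5]1c1ccc(Cl)cc1` is a five-membered ring that runs C5, C6, C8, O3, S7 and back to C5. The saddle point between the two ends is the exo one.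

What I want straight for later: when somebody quotes the barrier of this step, which number do they mean? How high is it in each kind of energy? What happens to it when the level changes and the geometries stay?

Convention for these notes: the level is ωB97M-V/def2-TZVP//B3LYP-D3(BJ)/def2-SVP in the gas phase and the energies are given in electronic energy, unless something else is named; a barrier is counted from the separated molecules. The saddle point stands at a barrier in electronic energy above the separated molecules at ωB97M-V/def2-TZVP//B3LYP-D3(BJ)/def2-SVP in the gas phase that comes to 19.6 kcal/mol.

Now the ladder of kinds, one rung at a time. The zero-point rung has a barrier in electronic energy with zero-point energy above the separated molecules at ωB97M-V/def2-TZVP//B3LYP-D3(BJ)/def2-SVP in the gas phase that comes to 21.3 kcal/mol. Enthalpy is the next rung, with a barrier in enthalpy above the separated molecules at ωB97M-V/def2-TZVP//B3LYP-D3(BJ)/def2-SVP in the gas phase that comes to 20.6 kcal/mol. Free energy comes after that, and the harmonic treatment has a barrier in free energy (harmonic, 1 atm) above the separated molecules at ωB97M-V/def2-TZVP//B3LYP-D3(BJ)/def2-SVP in the gas phase that comes to 34.9 kcal/mol. The other treatment of the low modes has a barrier in free energy (low modes after Grimme, 1 atm) above the separated molecules at ωB97M-V/def2-TZVP//B3LYP-D3(BJ)/def2-SVP in the gas phase that comes to 35.5 kcal/mol. The standard state of a free energy for dissolved species is the fixed reference concentration assigned to every species taking part. With that reference switched, the harmonic version comes out as a barrier in free energy (harmonic, 1 M) above the separated molecules at ωB97M-V/def2-TZVP//B3LYP-D3(BJ)/def2-SVP in the gas phase that comes to 33.0 kcal/mol. The Grimme version comes out as a barrier in free energy (low modes after Grimme, 1 M) above the separated molecules at ωB97M-V/def2-TZVP//B3LYP-D3(BJ)/def2-SVP in the gas phase that comes to 33.6 kcal/mol.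

Back to the bare electronic energy for the level question, with the structures left untouched. Keeping the structures of the saddle point and of the minima on both sides as B3LYP-D3(BJ)/def2-SVP gave them, the barrier in electronic energy above the separated molecules in the gas phase is 8.4 kcal/mol at B3LYP-D3(BJ)/def2-SVP, 8.8 kcal/mol at B3LYP-D3(BJ)/6-31G(d), 19.8 kcal/mol at M06-2X/def2-TZVP, 22.4 kcal/mol at ωB97X-D/def2-TZVP and 19.6 kcal/mol at ωB97M-V/def2-TZVP. Each of these can also be set against the level that made the geometries, one at a time. Taking them in turn, in electronic energy in the gas phase, the change from B3LYP-D3(BJ)/def2-SVP to B3LYP-D3(BJ)/6-31G(d)//B3LYP-D3(BJ)/def2-SVP moves the barrier, counted from the separated molecules, by 0.4 kcal/mol, which counts as about the same. Next, in electronic energy in the gas phase, the change from B3LYP-D3(BJ)/def2-SVP to M06-2X/def2-TZVP//B3LYP-D3(BJ)/def2-SVP raises the barrier, counted from the separated molecules, by 11.4 kcal/mol. Last, in electronic energy in the gas phase, the change from B3LYP-D3(BJ)/def2-SVP to ωB97X-D/def2-TZVP//B3LYP-D3(BJ)/def2-SVP raises the barrier, counted from the separated molecules, by 14.0 kcal/mol.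

Where the step leads is the ring itself. The step ends at a reaction energy of -27.5 kcal/mol in electronic energy between the minima at the two ends of the path at ωB97M-V/def2-TZVP//B3LYP-D3(BJ)/def2-SVP in the gas phase. The calculation also gives a reaction energy of -29.5 kcal/mol in electronic energy between the minima at the two ends of the path at B3LYP-D3(BJ)/def2-SVP in the gas phase.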